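Same two molecules at the start of both paths: `C[C:8]#[N+:7][CH2-:9]` and `COC(OC)/[CH:1]=[CH:3]\C`. In one, N7 stands between two carbons and carries the formal plus charge; C8 bears a methyl group and is triply bonded to N7, and C9 is a methylene end with the formal minus charge. In the other, C1 and C3 share the double bond; C1 bears the dimethoxymethyl group and C3 bears a methyl group.

The two ends of the three-atom chain, C8 and C9, have to bond to the two carbons of the double bond, and there are two ways to pair them. Path 2 pairs C8 with C1 and C9 with C3: `C[C:8]#[N+:7][CH2-:9].COC(OC)/[CH:1]=[CH:3]\C>>COC(OC)[C@@H:1]1[C:8](C)=[N:7][CH2:9][C@@H:3]1C`. Path 1 swaps the pairing, C8 with C3 and C9 with C1: `C[C:8]#[N+:7][CH2-:9].COC(OC)/[CH:1]=[CH:3]\C>>COC(OC)[C@H:1]1[CH2:9][N:7]=[C:8](C)[C@H:3]1C`. Either way two bonds form, C1-C3 drops to a single bond and N7-C8 drops to a double bond. Each product is a five-membered ring of four carbons and one nitrogen. The difference lies in the neighbours. In the product of path 2, C8, with its methyl group, is bonded to C1, the ring carbon carrying the dimethoxymethyl group. In the product of path 1, C8 is bonded to C3, the ring carbon carrying the methyl group, and the methylene C9 is bonded to C1.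

Open questions for each path: how long are the two forming bonds at the transition state, and how far has each come? How high is each barrier? Is there a gap between the paths, and how wide is it?

Bond orders are Wiberg bond orders in the IAO basis, at B3LYP-D3(BJ)/def2-SVP.

Path 2 now, where C8-C1 and C9-C3 are the new bonds. The two forming bonds in the optimised structure show lengths of 2.41 Å for C8-C1 and 2.56 Å for C9-C3 at the transition state of path 2. As for progress, C8-C1 has made 22% of its change in bond order, and C9-C3 has made 22% of its change in bond order.

Now path 1, where C8-C3 and C9-C1 are the new bonds. Its forming bonds show lengths of 2.43 Å for C8-C3 and 2.51 Å for C9-C1 at the transition state of path 1. Here, C8-C3 has made 24% of its change in bond order, and C9-C1 has made 22% of its change in bond order.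

Next, the heights. Unless something else is named, barriers are counted from the separated molecules and given in electronic energy, in the gas phase, at ωB97M-V/def2-TZVP//B3LYP-D3(BJ)/def2-SVP. Setting the two paths side by side, the barrier in electronic energy above the separated molecules at ωB97M-V/def2-TZVP//B3LYP-D3(BJ)/def2-SVP in the gas phase on path 1, 5.3 kcal/mol, and that on path 2, 5.1 kcal/mol, are about the same. How wide is the gap? The barrier in electronic energy above the separated molecules at ωB97M-V/def2-TZVP//B3LYP-D3(BJ)/def2-SVP in the gas phase of path 2 and that of path 1 lie 0.2 kcal/mol apart, which counts as about the same. Can the barriers separate the two paths? On that question, path 2 and path 1 lie too close to name a winner.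

Back to the transition states themselves, one question at a time. Where on the path does each one stand? The transition state is early in both paths. How do the two forming bonds compare in length within each structure? On path 2, C9-C3 at the transition state of path 2, 2.56 Å, is longer than C8-C1, 2.41 Å. And on path 1? There, C8-C3 at the transition state of path 1, 2.43 Å, is shorter than C9-C1, 2.51 Å. Does bond order split the two new bonds in either structure? Going by bond order, at the transition state of path 2, C9-C3 and C8-C1 are about equally far along, and C8-C3 and C9-C1 are about equally far along at the transition state of path 1.

What about the two products, with their substituents placed differently on the ring? In the calculation, the reaction energy in electronic energy between the separate, relaxed molecules of the two sides at ωB97M-V/def2-TZVP//B3LYP-D3(BJ)/def2-SVP in the gas phase on path 1, -79.3 kcal/mol, and that on path 2, -78.7 kcal/mol, are about the same. And the barriers from the method used for the geometries? The barrier in electronic energy above the separated molecules at B3LYP-D3(BJ)/def2-SVP in the gas phase on path 1, 2.5 kcal/mol, and that on path 2, 1.9 kcal/mol, are about the same.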